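Bonds first, and we read them straight off the board: `C[C:7]1=[N+:9]([O-:2])CCC1.C[C:1](C=O)=[CH2:3]>>C[C@@:7]12CCC[N:9]1[O:2][C@:1](C)(C=O)[CH2:3]2`. Two bonds have to be made, C7-C3 and O2-C1. No bond comes apart altogether in the drawing: C7-N9 drops to a single bond, and C3-C1 drops to a single bond.

Let us look at the two partners. In `C[C:7]1=[N+:9]([O-:2])CCC1` a five-membered ring holds C7, with its methyl group, and N9, which has a formal positive charge and carries O2, with a formal negative charge. In `C[C:1](C=O)=[CH2:3]` C1 bears a methyl group and the formyl group, and C3 is the methylene end. On the right, in `C[C@@:7]12CCC[N:9]1[O:2][C@:1](C)(C=O)[CH2:3]2`, C7 and N9 are shared by two rings. The step drawn here, read from left to right, is a 1,3-dipolar cycloaddition of a nitrone to an alkene.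

The saddle point between these structures is endo, with the formyl C=O s-cis to the reacting C3-C1 double bond. It was optimised, along with the minima on both sides, at B3LYP-D3(BJ)/def2-SVP, and each other level is a single point on those geometries.

Now we ask the plain things. What does going to another level do to the barrier of this one saddle point? Which way does each shift go, and by how much? How high is the barrier at each level, and what becomes of the reaction energy?

We need a reference before any number goes on the board. Here the level is B3LYP-D3(BJ)/def2-SVP in the gas phase, energies are told in electronic energy and a barrier is measured from the separated molecules, save where something else is named.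

We take the other levels one at a time, by name. First, a level with another basis set. Going from B3LYP-D3(BJ)/def2-SVP to B3LYP/6-31G(d)//B3LYP-D3(BJ)/def2-SVP, in electronic energy in the gas phase, raises the barrier, counted from the separated molecules, by 10.9 kcal/mol (this shift includes the effect of dropping the dispersion correction). Now a different functional and a different basis set on the same structures. Going from B3LYP-D3(BJ)/def2-SVP to M06-2X/def2-TZVP//B3LYP-D3(BJ)/def2-SVP, in electronic energy in the gas phase, raises the barrier, counted from the separated molecules, by 8.4 kcal/mol. The next name on our list shares its basis set with that one. Going from B3LYP-D3(BJ)/def2-SVP to ωB97M-V/def2-TZVP//B3LYP-D3(BJ)/def2-SVP, in electronic energy in the gas phase, raises the barrier, counted from the separated molecules, by 7.0 kcal/mol. Last comes a level that shares its basis set with the reference. Going from B3LYP-D3(BJ)/def2-SVP to PBE0-D3(BJ)/def2-SVP//B3LYP-D3(BJ)/def2-SVP, in electronic energy in the gas phase, lowers the barrier, counted from the separated molecules, by 1.5 kcal/mol.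

Those are differences. What are the barriers themselves, in the same order? The reference comes first, and the calculation places the saddle point at a 2.4 kcal/mol barrier in electronic energy above the separated molecules at B3LYP-D3(BJ)/def2-SVP in the gas phase. For the first of the other levels we write down a 13.3 kcal/mol barrier in electronic energy above the separated molecules at B3LYP/6-31G(d)//B3LYP-D3(BJ)/def2-SVP in the gas phase. With the second, the step carries a 10.8 kcal/mol barrier in electronic energy above the separated molecules at M06-2X/def2-TZVP//B3LYP-D3(BJ)/def2-SVP in the gas phase. The third entry on the board is a 9.4 kcal/mol barrier in electronic energy above the separated molecules at ωB97M-V/def2-TZVP//B3LYP-D3(BJ)/def2-SVP in the gas phase. Two starting points appear for the last level, with a 0.9 kcal/mol barrier in electronic energy above the separated molecules at PBE0-D3(BJ)/def2-SVP//B3LYP-D3(BJ)/def2-SVP in the gas phase and, beside it, a 10.2 kcal/mol barrier in electronic energy above the complex of the two partners at PBE0-D3(BJ)/def2-SVP//B3LYP-D3(BJ)/def2-SVP in the gas phase. The depth of the complex is no sharp number here: in a double-zeta basis close partners borrow each other's basis functions, and that lowers both the complex and the transition state by a few kcal/mol against the separated molecules.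

Now the whole step, from the two partners to the bicyclic product. For the reference and the first of the other levels, the calculation has a -21.9 kcal/mol reaction energy in electronic energy between the separate, relaxed molecules of the two sides at B3LYP-D3(BJ)/def2-SVP in the gas phase and a -13.3 kcal/mol reaction energy in electronic energy between the separate, relaxed molecules of the two sides at B3LYP/6-31G(d)//B3LYP-D3(BJ)/def2-SVP in the gas phase. The next two names carry a -24.8 kcal/mol reaction energy in electronic energy between the separate, relaxed molecules of the two sides at M06-2X/def2-TZVP//B3LYP-D3(BJ)/def2-SVP in the gas phase and a -27.3 kcal/mol reaction energy in electronic energy between the separate, relaxed molecules of the two sides at ωB97M-V/def2-TZVP//B3LYP-D3(BJ)/def2-SVP in the gas phase. At the end of our list we write down a -28.2 kcal/mol reaction energy in electronic energy between the separate, relaxed molecules of the two sides at PBE0-D3(BJ)/def2-SVP//B3LYP-D3(BJ)/def2-SVP in the gas phase.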